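A vinyl group, an amino group and a tert-butyl group sit on or next to the reacting atoms of this rearrangement, `C=C[C:8](=[O:6])[CH:2](N)[C:7](C)(C)C>>C=C[C:8]1([C:7](C)(C)C)[O:6][CH:2]1N`. The class of this step gathers steps that start from one molecule, drawn from two public data sets and recomputed at one level, in each of which, as here, a carbon-carbon bond forms, a carbon-oxygen bond forms, a carbon-carbon bond breaks and a carbon-oxygen double bond becomes a single bond. For the class it counts which bonds change and which of them share an atom, nothing else in the molecule; no member has more than 10 non-hydrogen atoms. The reactant is an open-chain amino ketone. Its carbonyl carbon C8 carries O6 through a double bond, with the vinyl group on one side and C2 on the other. C2 bears one hydrogen and the amino group, and it is also bonded to C7. C7 is the central carbon of the tert-butyl group, with three methyl groups attached, and C2 is its one link to the chain. The amino group and the tert-butyl group therefore share C2, while the vinyl group stands on the neighbouring carbon, C8. In the reactant, C7 lies two bonds from C8, through C2, and O6 lies two bonds from C2, through C8, so each new bond joins two atoms that share a neighbour. C7-C2 breaks and C7-C8 forms, which places the tert-butyl group on C8. C2-O6 forms, and C8-O6 drops to a single bond. At the saddle point the reacting atoms C2, C7, C8 and O6 form a ring of four atoms. The product has a new three-membered ring of C8, O6 and C2, an epoxide. In it, C8 bears the vinyl and tert-butyl groups, and C2 bears the amino group and its hydrogen. The two barriers told here count from the minimum at the reactant end of the path; in this class one molecule passes through the saddle point; all at B3LYP-D3(BJ)/def2-SVP in the gas phase, the geometries and harmonic frequencies too. To the electronic barrier is added the change in zero-point energy, the energy that a molecule's vibrations keep even at absolute zero. This step has an electronic barrier of 56.3 kcal/mol; with zero-point energy it stands at 53.8 kcal/mol: a correction of -2.5 kcal/mol. Counted over 118 of the class's steps, the correction has a median of -2.3 kcal/mol; the middle four fifths reach from -3.8 kcal/mol to -1.5 kcal/mol; the step told here lies inside that range. A margin of 1.5 kcal/mol around the electronic barrier less 2.3 kcal/mol took in at least four in five of these steps: keep it for a further step. Applied here the rule yields 54.0 kcal/mol, the calculation 53.8 kcal/mol; that leaves 0.2 kcal/mol, which is inside the margin.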